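`FC(F)(F)[C:2]#[N+:9][O-:7].FC(F)[C:5]1=[CH:4]CCCC1`

When I ask how high the barrier of this step is, which of the several numbers for the one saddle point is the barrier?

Look at the ring of five atoms in which the bonds change, C2, N9, O7, C5 and C4, as it appears in `FC(F)(F)[C:2]#[N+:9][O-:7].FC(F)[C:5]1=[CH:4]CCCC1>>FC(F)[C@:5]12CCCC[C@H:4]1[C:2](C(F)(F)F)=[N:9][O:7]2`. Carbon C2 of the nitrile oxide meets C4 of the ring alkene, and O7 meets C5, the ring carbon that bears the difluoromethyl group. Two new bonds form, C2-C4 and O7-C5. The drawn C4-C5 double bond drops to a single bond, and the C2-N9 triple bond drops to a double bond. The step drawn here, read from left to right, is a 1,3-dipolar cycloaddition of a nitrile oxide to an alkene.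

So there is one saddle point, and our questions are plain ones. What kind of energy do we quote for it? From which starting point do we count? How far do the numbers move when either choice changes?

Let us fix a convention. What follows is electronic energy at ωB97M-V/def2-TZVP on geometries from B3LYP-D3(BJ)/def2-SVP in the gas phase, with each barrier counted from the separated molecules, wherever nothing else is named. Under that convention the step has a 12.6 kcal/mol barrier above the separated molecules, in electronic energy at ωB97M-V/def2-TZVP//B3LYP-D3(BJ)/def2-SVP in the gas phase.

Now walk through the kinds of energy, one at a time. Zero-point energy comes next, and the saddle point stands at a 13.2 kcal/mol barrier above the separated molecules, in electronic energy with zero-point energy at ωB97M-V/def2-TZVP//B3LYP-D3(BJ)/def2-SVP in the gas phase. For enthalpy, the calculation finds a 12.9 kcal/mol barrier above the separated molecules, in enthalpy at ωB97M-V/def2-TZVP//B3LYP-D3(BJ)/def2-SVP in the gas phase.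

The next quantity is the one that enters the rate of a step: the difference between the saddle point and the chosen starting point in the energy that governs equilibrium at constant temperature and pressure. The harmonic treatment gives a 26.9 kcal/mol barrier above the separated molecules, in free energy (harmonic, 1 atm) at ωB97M-V/def2-TZVP//B3LYP-D3(BJ)/def2-SVP in the gas phase. Treating the low modes after Grimme gives a 27.4 kcal/mol barrier above the separated molecules, in free energy (low modes after Grimme, 1 atm) at ωB97M-V/def2-TZVP//B3LYP-D3(BJ)/def2-SVP in the gas phase. Changing the standard state brings a 25.0 kcal/mol barrier above the separated molecules, in free energy (harmonic, 1 M) at ωB97M-V/def2-TZVP//B3LYP-D3(BJ)/def2-SVP in the gas phase and, for the low modes after Grimme, a 25.5 kcal/mol barrier above the separated molecules, in free energy (low modes after Grimme, 1 M) at ωB97M-V/def2-TZVP//B3LYP-D3(BJ)/def2-SVP in the gas phase.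

Next, the starting point. The two partners can also meet in a complex, the minimum at the reactant end of the path, and that gives us a second zero. How far apart do the two zeros lie? Counted from the complex of the two partners the barrier in electronic energy at B3LYP-D3(BJ)/def2-SVP in the gas phase is 7.0 kcal/mol higher than counted from the separated molecules. Keep basis-set superposition in mind: with a double-zeta basis, partners that sit close use each other's basis functions, so the complex and the saddle point both come out a few kcal/mol too low relative to the separated molecules.

Let us return to the barrier itself, now with the complex as its zero. The step then has a 16.5 kcal/mol barrier above the complex of the two partners, in electronic energy at ωB97M-V/def2-TZVP//B3LYP-D3(BJ)/def2-SVP in the gas phase. With the low modes after Grimme, the same zero gives an 18.1 kcal/mol barrier above the complex of the two partners, in free energy (low modes after Grimme, 1 atm) at ωB97M-V/def2-TZVP//B3LYP-D3(BJ)/def2-SVP in the gas phase.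

Finally, look at where the step leads, the bicyclic product with its new five-membered ring. The path has a reaction energy that comes to -41.8 kcal/mol between the minima at the two ends of the path, in electronic energy at B3LYP-D3(BJ)/def2-SVP in the gas phase. It also has a reaction energy that comes to -51.4 kcal/mol between the minima at the two ends of the path, in electronic energy at ωB97M-V/def2-TZVP//B3LYP-D3(BJ)/def2-SVP in the gas phase.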